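In `CC(C)/[CH:2]=[S+:8]/[O-:5].C1CC1[CH:9]=[CH2:4]>>CC(C)[C@@H:2]1[S:8][O:5][CH2:4][C@H:9]1C1CC1` the bonds to make are C2-C9 and O5-C4. As drawn, from left to right, this step is a 1,3-dipolar cycloaddition of a sulfine (a thiocarbonyl oxide) to an alkene. This sulfine has two forms, and this step starts from the one with the larger group on carbon across from the oxygen; its barrier and reaction energy count from that form alone. As a synthetic chemist, I start with what each partner brings. The sulfine `CC(C)/[CH:2]=[S+:8]/[O-:5]` has an isopropyl group and one hydrogen on C2. S8 is bonded to both C2 and O5, with the positive charge drawn on S8 and the negative charge on O5. The alkene `[CH2:4]=[CH:9]C1CC1` is terminal: C4 is a methylene end, and C9 carries one hydrogen and a cyclopropyl group. The carbon end of the sulfine, C2, bonds to the substituted alkene carbon C9, while the oxygen end, O5, bonds to the methylene end C4. No bond is drawn as breaking outright. C2-S8 drops to a single bond, and C9-C4 drops to a single bond. The product `CC(C)[C@@H:2]1[S:8][O:5][CH2:4][C@H:9]1C1CC1` is a neutral five-membered ring holding one sulfur and one oxygen, with the isopropyl group on C2 and the cyclopropyl group on C9. Both of these ring carbons are drawn as stereocentres. The transition state is exo, and its reacting atoms form a ring of five atoms. Nothing was optimised in a solvent model: the gas-phase geometries are kept, and the energy in such a model is computed on them as they are; a barrier is counted from the separated molecules; one level serves throughout, B3LYP-D3(BJ)/def2-SVP, and the energies are electronic. For this step the calculation gives a barrier of 12.2 kcal/mol in the gas phase and of 14.5 kcal/mol in a conductor-like polarizable continuum model of acetonitrile, a shift of +2.3 kcal/mol with the change of medium. Across the 492 steps counted in this class, eight of ten shifts lie from +1.2 kcal/mol to +3.6 kcal/mol, around a median of +2.5 kcal/mol; this step, itself counted, lies within that span. For a further step that belongs to this class, add 2.5 kcal/mol to the value in the gas phase, and the result estimates that step's barrier in the conductor-like model of acetonitrile; that estimate has a margin of 1.3 kcal/mol, the farthest that the span runs from its median; the margin takes up the spread of the shift: how near a continuum model comes to a real solvent is another matter; at 1.3 kcal/mol the margin is over half of the median's 2.5 kcal/mol: the rule says which way the barrier shifts rather than how far. Worked through for this step, 12.2 kcal/mol plus 2.5 kcal/mol equals 14.7 kcal/mol; the barrier computed in the conductor-like model of acetonitrile is 14.5 kcal/mol, and that leaves 0.2 kcal/mol, inside the margin; with nothing added the gap would be 2.3 kcal/mol. The def2-SVP basis is too small for the bonds of oxidised sulfur. On the same geometries the more reliable ωB97M-V/def2-TZVP gives this step a gas-phase barrier of 23.4 kcal/mol.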